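`CC(=O)[N-:6]/[N+:5](C)=[N:2]/C(F)F.FC(F)(F)[C:9]#[CH:8]`

Take the ring of five reacting atoms at the saddle point, N6, N5, N2, C8 and C9, and find them in the reaction as drawn: `CC(=O)[N-:6]/[N+:5](C)=[N:2]/C(F)F.FC(F)(F)[C:9]#[CH:8]>>CC(=O)[N:6]1[N:5](C)[N:2](C(F)F)[CH:8]=[C:9]1C(F)(F)F`. The step drawn here, read from left to right, is a 1,3-dipolar cycloaddition of an azimine to an alkyne.

Where do those five atoms start out? Three of them form the nitrogen chain of the azimine `CC(=O)[N-:6]/[N+:5](C)=[N:2]/C(F)F`, running N6, N5, N2. N6 carries the formal negative charge and an acetyl group, whose carbonyl carbon is bound directly to it. N5, in the middle of the chain, carries the formal positive charge and a methyl group, and a double bond joins it to N2. N2 carries a difluoromethyl group. The other two atoms are the triple-bonded carbons of the alkyne `[CH:8]#[C:9]C(F)(F)F`. C9 bears a trifluoromethyl group, and C8 is the terminal carbon, with one hydrogen.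

What has to change to reach `CC(=O)[N:6]1[C:9](C(F)(F)F)=[CH:8][N:2](C(F)F)[N:5]1C`? Two new bonds are needed, one at each end of the nitrogen chain. N2-C8 forms, joining the nitrogen with the difluoromethyl group to the carbon with the hydrogen. N6-C9 forms, joining the nitrogen with the acetyl group to the carbon with the trifluoromethyl group. Does anything come apart? Nothing does: the chain of three nitrogens stays whole, and so does the link between the two alkyne carbons. N2-N5 drops to a single bond, and C8-C9 drops to a double bond. The formal charges on N6 and N5 are gone from the drawn product.

What do you see at the end? You see a five-membered ring with three nitrogens in a row and one double bond, between C8 and C9. Every group has stayed on its own atom. Walk around the ring and you meet the acetyl group on N6, the methyl group on N5, the difluoromethyl group on N2, the hydrogen on C8 and the trifluoromethyl group on C9. The two new bonds therefore have these groups at their ends: difluoromethyl and hydrogen across N2-C8, acetyl and trifluoromethyl across N6-C9.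

Counted from the complex of the two partners, the energies are electronic, at B3LYP-D3(BJ)/def2-SVP in the gas phase; how far a bond has come is measured by the share made of its change in Wiberg bond order from end to end of the path. This step's barrier is 13.8 kcal/mol and its reaction energy -59.4 kcal/mol. The saddle point in numbers: N2-C8 2.04 Å (bond order 0.37) and N6-C9 2.32 Å (bond order 0.25). 29%: so far, on the mean, the two forming bonds have come at the saddle point; over 158 steps of the class, computed alike, the median is 30%, and the middle eight tenths run from 28% to 32%: this step lies at the lower edge of that span, within a point of its end. These steps split at their median reaction energy, -51.5 kcal/mol: the more downhill half has its saddle points at a median of 29%, the other half at 30%: within a point of each other: in this class the two halves do not part; this step is of the more downhill half. Beside two other classes computed alike, from the most downhill on, each with its median reaction energy and the median of how far the bonds have come at its saddle points: this step's own class, 158 steps: -51.5 kcal/mol, 30%; 36 steps of the kind a transfer of two hydrogens from an amine borane to an imine: -19.1 kcal/mol, 38%; 44 steps of the kind a loss of carbon dioxide from a 1,3,4-oxathiazol-2-one to a nitrile sulfide: +8.6 kcal/mol, 62%. A next step of this step's class has 2 points to allow for around the class's median: eight of ten or more of its steps keep within that.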